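Reading the drawing before anything else: `CC(=O)[C:5]#[N+:8][S-:2].c1coc([CH:7]=[O:9])n1>>CC(=O)[C:5]1=[N:8][S:2][O:9][C@@H:7]1c1ncco1`. C5 carries an acetyl group and is triple-bonded to N8. N8 bears the formal positive charge and is bonded to S2, which bears the formal negative charge. In the other partner, C7 is an aldehyde carbon, double-bonded to O9. C7 also bears one hydrogen and a ring holding oxygen and nitrogen, attached through the ring carbon that stands between those two heteroatoms. Two bonds form: C5-C7 and S2-O9. C7-O9 drops to a single bond. C5-N8 is drawn as a double bond in the product. The product holds a new five-membered ring in which nitrogen, sulfur and oxygen stand in a row.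

As drawn, from left to right, this step is a 1,3-dipolar cycloaddition of a nitrile sulfide to a carbonyl group. This way round is computed here as a rival to the other one; whether partners of these two kinds take it in an experiment is not said here.

Open questions for later me: how high is the barrier of this one saddle point, how many different numbers can carry that name, and where does the path end?

For all of these notes, unless something else is named, an energy here is an electronic energy at ωB97M-V/def2-TZVP on geometries from B3LYP-D3(BJ)/def2-SVP in the gas phase, and a barrier is counted from the separated molecules. The starting number for this saddle point is a 13.0 kcal/mol barrier in electronic energy above the separated molecules at ωB97M-V/def2-TZVP//B3LYP-D3(BJ)/def2-SVP in the gas phase.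

Now through the kinds of energy, one at a time. Adding the zero-point term gives a 14.2 kcal/mol barrier in electronic energy with zero-point energy above the separated molecules at ωB97M-V/def2-TZVP//B3LYP-D3(BJ)/def2-SVP in the gas phase. Enthalpy comes next, with a 13.4 kcal/mol barrier in enthalpy above the separated molecules at ωB97M-V/def2-TZVP//B3LYP-D3(BJ)/def2-SVP in the gas phase. The free energy arrives as a 27.8 kcal/mol barrier in free energy (harmonic, 1 atm) above the separated molecules at ωB97M-V/def2-TZVP//B3LYP-D3(BJ)/def2-SVP in the gas phase. Treating the low modes differently gives a 28.4 kcal/mol barrier in free energy (low modes after Grimme, 1 atm) above the separated molecules at ωB97M-V/def2-TZVP//B3LYP-D3(BJ)/def2-SVP in the gas phase.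

The standard state of a free energy for a dissolved species is the fixed concentration at which that species is counted. Switching to the molar state, the harmonic treatment gives a 25.9 kcal/mol barrier in free energy (harmonic, 1 M) above the separated molecules at ωB97M-V/def2-TZVP//B3LYP-D3(BJ)/def2-SVP in the gas phase. With the low modes handled the other way, the same state gives a 26.5 kcal/mol barrier in free energy (low modes after Grimme, 1 M) above the separated molecules at ωB97M-V/def2-TZVP//B3LYP-D3(BJ)/def2-SVP in the gas phase.

Next comes the level of theory, with the geometries left untouched. Side by side, on the geometries optimised at B3LYP-D3(BJ)/def2-SVP, the saddle point's and those of the minima on both sides, the barrier in electronic energy above the separated molecules in the gas phase comes to 10.5 kcal/mol at B3LYP-D3(BJ)/def2-SVP, 14.8 kcal/mol at ωB97X-D/6-311+G(d,p), 15.6 kcal/mol at ωB97X-D/def2-TZVP and 13.0 kcal/mol at ωB97M-V/def2-TZVP. Measured from the level that made the geometries, in electronic energy in the gas phase, the change from B3LYP-D3(BJ)/def2-SVP to ωB97X-D/6-311+G(d,p)//B3LYP-D3(BJ)/def2-SVP raises the barrier, counted from the separated molecules, by 4.3 kcal/mol. Likewise, in electronic energy in the gas phase, the change from B3LYP-D3(BJ)/def2-SVP to ωB97X-D/def2-TZVP//B3LYP-D3(BJ)/def2-SVP raises the barrier, counted from the separated molecules, by 5.1 kcal/mol.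

Last, the far end of the path. The step shows a -4.6 kcal/mol reaction energy in electronic energy between the minima at the two ends of the path at B3LYP-D3(BJ)/def2-SVP in the gas phase. It also shows a -19.9 kcal/mol reaction energy in electronic energy between the minima at the two ends of the path at ωB97M-V/def2-TZVP//B3LYP-D3(BJ)/def2-SVP in the gas phase.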